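A: One bond to make, two to break: in `[H]/N=[C:3](/C)[CH2:7][CH:2](N)[NH2:6]>>N[CH:2]=[CH2:7].[H]/N=[C:3](/C)[NH2:6]`, C3-N6 forms, C7-C3 breaks and C2-N6 breaks.

B: And C2-C7?

A: C2-C7 rises to a double bond. The amino group that stays on C2 goes off with that two-carbon fragment. C3 keeps its methyl group and its doubly bonded nitrogen and takes up N6.

B: Does any hydrogen change place?

A: Count them on both sides. N6 carries two hydrogens, C7 two and C2 one, in the reactant and in the products. The whole change lies in the heavy atoms.

B: What does the saddle point look like?

A: At the saddle point the reacting atoms form a ring of four atoms. That saddle point and the minima on both sides were optimised at B3LYP-D3(BJ)/def2-SVP.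

B: Were the other levels optimised too?

A: They stand on those same geometries as single points: M06-2X/def2-TZVP and ωB97M-V/def2-TZVP.

B: Then three things are open. What does each of those levels do to the barrier, how high is the barrier at each, and what is the energy between the two ends of the path?

A: What follows is electronic energy at B3LYP-D3(BJ)/def2-SVP in the gas phase wherever nothing else is named, with each barrier counted from the minimum at the reactant end of the path.

B: What does M06-2X/def2-TZVP do to the barrier?

A: Set against B3LYP-D3(BJ)/def2-SVP, M06-2X/def2-TZVP//B3LYP-D3(BJ)/def2-SVP raises the barrier, counted from the minimum at the reactant end of the path, by 4.7 kcal/mol, both in electronic energy in the gas phase.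

B: And ωB97M-V/def2-TZVP?

A: Set against B3LYP-D3(BJ)/def2-SVP, ωB97M-V/def2-TZVP//B3LYP-D3(BJ)/def2-SVP raises the barrier, counted from the minimum at the reactant end of the path, by 4.4 kcal/mol, both in electronic energy in the gas phase.

B: So much for the shifts. How high is the barrier itself at each level?

A: The barrier in electronic energy above the minimum at the reactant end of the path in the gas phase, always with the saddle point and the minima on both sides as optimised at B3LYP-D3(BJ)/def2-SVP, comes to 63.8 kcal/mol at B3LYP-D3(BJ)/def2-SVP, 68.5 kcal/mol at M06-2X/def2-TZVP and 68.2 kcal/mol at ωB97M-V/def2-TZVP.

B: Now the reaction energy, starting from the level of the geometry.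

A: The calculation arrives at a reaction energy of 3.6 kcal/mol in electronic energy between the minima at the two ends of the path at B3LYP-D3(BJ)/def2-SVP in the gas phase.

B: And the two single points?

A: The first gives a reaction energy of 6.6 kcal/mol in electronic energy between the minima at the two ends of the path at M06-2X/def2-TZVP//B3LYP-D3(BJ)/def2-SVP in the gas phase. The second gives a reaction energy of 6.9 kcal/mol in electronic energy between the minima at the two ends of the path at ωB97M-V/def2-TZVP//B3LYP-D3(BJ)/def2-SVP in the gas phase.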